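In `C[N:4](O)/[C:7](O)=[N:1]\[CH2:3]C>>C[N:4](O)[CH2:3]C.O[C:7]#[N:1]`, the reactant carries a methyl group and a hydroxyl group on N4 and a hydroxyl group on C7, while N1 is joined by a double bond to C7 and by a single bond to C3, the methylene carbon of an ethyl group. A carbon-nitrogen bond forms, two carbon-nitrogen bonds break and a carbon-nitrogen double bond becomes a triple bond: this step and the other members of its class, steps that start from one molecule, taken from a public data set and computed anew, share this pattern of bonds. In the steps of one class the same bonds change and the same ones share an atom; the members have at most 9 non-hydrogen atoms. C7 is attached to three heteroatoms: the hydroxyl oxygen, N1 and N4. N1 bears no hydrogen, and its only neighbours are C7 and C3. N4 has three neighbours, all joined by single bonds: the methyl carbon, the hydroxyl oxygen and C7. C3 bears two hydrogens and the methyl carbon of the ethyl group besides N1. One molecule gives two in this step. C3-N1 breaks and C3-N4 forms, which transfers the ethyl group from one nitrogen to the other. N4-C7 breaks in the same step, and C7-N1 rises to a triple bond. At the saddle point, C3, N1, C7 and N4 form a ring of four atoms. What is new in the products is the ethyl group on N4 of the hydroxylamine `CCN(C)O` and the triple bond of cyanic acid `[N:1]#[C:7]O`, in which C7 bears the hydroxyl group and N1 is terminal. Both barriers are electronic energies in the gas phase, counted from the minimum at the reactant end of the path, on geometries from B3LYP-D3(BJ)/def2-SVP. This step's barrier is 83.5 kcal/mol at B3LYP-D3(BJ)/def2-SVP and 85.6 kcal/mol at ωB97M-V/def2-TZVP: it moves by +2.1 kcal/mol. Of its class 36 steps are computed alike: for them that move has a median of -2.5 kcal/mol, and eight of ten lie between -4.3 kcal/mol and +1.8 kcal/mol: this step lies over the upper end of that span. The class's median move, -2.5 kcal/mol, is smaller than the allowance, so it is the allowance that counts; take the barrier at B3LYP-D3(BJ)/def2-SVP of a next step computed alike and add the median of its class; the barrier at ωB97M-V/def2-TZVP should lie within 4.3 kcal/mol of that: it held in eight of ten or more of these steps. With nothing added this step's barriers at B3LYP-D3(BJ)/def2-SVP and at ωB97M-V/def2-TZVP lie 2.1 kcal/mol apart; with the median added the sum reads 81.0 kcal/mol and misses by 4.6 kcal/mol: outside the allowance; for this one step adding the median widens the miss. This step is itself among the 36 steps counted.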